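The step is drawn as `C[C:7]1=[CH:1][CH2:8][C:11](C(=O)C(F)(F)F)=[CH:5][CH2:6]1>>C[c:7]1[cH:1][cH:8][c:11](C(=O)C(F)(F)F)[cH:5][cH:6]1.[H][H]`. The ring of the reactant has six atoms, and the two hydrogens that leave sit on different ring carbons: H8 on C8 and H6 on C6. C8 stands next to C11, which carries the trifluoroacetyl group, and C6 stands next to C7, which carries the methyl group. Along the ring, C8 and C6 are separated by C11 and C5 on one side and by C1 and C7 on the other. The step drawn here, read from left to right, is a loss of dihydrogen from a cyclohexa-1,4-diene to an arene. Two bonds must break, H8-C8 and C6-H6, and one must form, H8-H6, which leaves as dihydrogen. The ring bonds change as well: C8-C1, C8-C11, C7-C6 and C6-C5 are single bonds in the reactant as drawn and ring bonds of the arene in the product.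

How high does the saddle point of this step lie? On which side of zero does the reaction energy fall? And how far do these two numbers differ from one level to another on the same structures? The saddle point and the minima on both sides were optimised at B3LYP-D3(BJ)/def2-SVP, and every other level here is a single point on those geometries. The level is B3LYP-D3(BJ)/def2-SVP in the gas phase, the energies are given in electronic energy and a barrier is counted from the reactant at its lowest located minimum, unless something else is named. For the saddle point of this step, the calculation arrives at a 46.4 kcal/mol barrier at B3LYP-D3(BJ)/def2-SVP in the gas phase, in electronic energy, above the reactant at its lowest located minimum. The overall step carries a 0.8 kcal/mol reaction energy at B3LYP-D3(BJ)/def2-SVP in the gas phase, in electronic energy, between the separate, relaxed molecules of the two sides.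

The single points start with B3LYP/6-31G(d). On the same saddle point, this single point yields a 51.4 kcal/mol barrier at B3LYP/6-31G(d)//B3LYP-D3(BJ)/def2-SVP in the gas phase, in electronic energy, above the reactant at its lowest located minimum. For the overall step it yields a -0.9 kcal/mol reaction energy at B3LYP/6-31G(d)//B3LYP-D3(BJ)/def2-SVP in the gas phase, in electronic energy, between the separate, relaxed molecules of the two sides. Set against B3LYP-D3(BJ)/def2-SVP, B3LYP/6-31G(d)//B3LYP-D3(BJ)/def2-SVP raises the barrier, counted from the reactant at its lowest located minimum, by 5.0 kcal/mol; both barriers are in electronic energy in the gas phase.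

The next level is PBE0-D3(BJ)/def2-SVP. Here the saddle point carries a 46.6 kcal/mol barrier at PBE0-D3(BJ)/def2-SVP//B3LYP-D3(BJ)/def2-SVP in the gas phase, in electronic energy, above the reactant at its lowest located minimum. The overall step comes with a 5.6 kcal/mol reaction energy at PBE0-D3(BJ)/def2-SVP//B3LYP-D3(BJ)/def2-SVP in the gas phase, in electronic energy, between the separate, relaxed molecules of the two sides. Set against B3LYP-D3(BJ)/def2-SVP, PBE0-D3(BJ)/def2-SVP//B3LYP-D3(BJ)/def2-SVP moves the barrier, counted from the reactant at its lowest located minimum, by 0.2 kcal/mol: the two values count as about the same; both barriers are in electronic energy in the gas phase.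

The remaining level is ωB97X-D/def2-TZVP. The calculation now assigns the saddle point a 51.7 kcal/mol barrier at ωB97X-D/def2-TZVP//B3LYP-D3(BJ)/def2-SVP in the gas phase, in electronic energy, above the reactant at its lowest located minimum. The overall step comes with a 4.1 kcal/mol reaction energy at ωB97X-D/def2-TZVP//B3LYP-D3(BJ)/def2-SVP in the gas phase, in electronic energy, between the separate, relaxed molecules of the two sides. Set against B3LYP-D3(BJ)/def2-SVP, ωB97X-D/def2-TZVP//B3LYP-D3(BJ)/def2-SVP raises the barrier, counted from the reactant at its lowest located minimum, by 5.3 kcal/mol; both barriers are in electronic energy in the gas phase.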